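`CN(C)C(=O)[N-:6]/[N+:2](C)=[N:9]/C.Cl[C:3]#[CH:5]>>CN(C)C(=O)[N:6]1[N:2](C)[N:9](C)[C:3](Cl)=[CH:5]1`

`C/[N:9]=[N+:2](\C)[N-:6]c1ccccc1.Cl[C:3]#[CH:5]>>C[N:9]1[N:2](C)[N:6](c2ccccc2)[CH:5]=[C:3]1Cl`

One class holds both reactions shown: taken from left to right as drawn, either one is a 1,3-dipolar cycloaddition of an azimine to an alkyne.

One group is swapped between the two drawings: the substituent on N6 is a dimethylcarbamoyl group in the dimethylcarbamoyl member and a phenyl ring in the phenyl member. On the left-hand side of each reaction I see two separate molecules. One is the azimine, an open chain of N9, N2 and N6, with a methyl group on N9, a methyl group on N2, a positive charge on N2 and a negative charge on N6. The other is the alkyne, with chlorine on C3 and hydrogen on C5. On the right-hand side there is one neutral molecule, built around a ring of five atoms: N6, N2, N9, C3 and C5. Two bonds form, N9-C3 and N6-C5. N9-N2, drawn double on the left, drops to a single bond. C3-C5 is a triple bond on the left and a double bond on the right. The changed group stands directly on N6 on both sides, and N6 is one of the atoms that takes a new bond. On the right, N6 carries that group as a ring atom, bonded to N2 and C5.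

Neither the kind of energy nor the medium changes: each number is an electronic reaction energy in the gas phase; reaction energies are ranked with their signs, the more negative being the lower, and not ranked at 1.0 kcal/mol or less apart; for both members the reaction energy is taken between the separate, relaxed molecules of the two sides, right-hand side less left-hand side; the structures of reactants and products were optimised once, at B3LYP-D3(BJ)/def2-SVP, and both levels use them.

The reaction energies at M06-2X/def2-TZVP are -60.6 kcal/mol (the dimethylcarbamoyl member) and -59.5 kcal/mol (the phenyl member); the two differ by 1.1 kcal/mol, with the dimethylcarbamoyl member the lower.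

For the reaction energy at ωB97M-V/def2-TZVP the calculation returns -64.1 kcal/mol for the dimethylcarbamoyl member and -63.2 kcal/mol for the phenyl member; the two differ by 0.9 kcal/mol: too close to call.

Run the phenyl member's reaction forwards and the dimethylcarbamoyl member's backwards, on paper: the energy of that exchange is the phenyl member's reaction energy less the dimethylcarbamoyl member's.

The shifts from M06-2X/def2-TZVP to ωB97M-V/def2-TZVP are -3.5 kcal/mol (the dimethylcarbamoyl member) and -3.7 kcal/mol (the phenyl member); the difference was +1.1 kcal/mol and becomes +0.9 kcal/mol: a change of 0.2 kcal/mol.

For 570 pairs from 377 reactions of the class, by size, reaction energies shift by 2.8 kcal/mol in the median and differences change by 0.3 kcal/mol; eight in ten differences change by no more than 0.7 kcal/mol; of 473 pairs with a lower member at M06-2X/def2-TZVP, that member is still the lower at ωB97M-V/def2-TZVP in 444, the other one in none, and the call is too close in 29; this pair is part of that count.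

Given a further pair from this class, take the difference as it stands at M06-2X/def2-TZVP and use that value at ωB97M-V/def2-TZVP: eight pairs out of ten stay within 0.7 kcal/mol; the lower member stays the lower in 444 of 473 pairs that can be ranked; single reaction energies are shifted at least twice as much, 2.8 kcal/mol against 0.3 kcal/mol in the median; agreement between the two settings is counted; the accuracy of either level is a separate matter.

Held against that rule, this pair's difference changes by 0.2 kcal/mol, within the rule's 0.7 kcal/mol; the ranking that can be given at M06-2X/def2-TZVP, with the dimethylcarbamoyl member lower, is too close to call at ωB97M-V/def2-TZVP.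

How often such an estimate holds was counted on some computed cases of the class; for further cases it may hold less often.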